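As drawn, the reactant `C[Si](C)(C)O[C:7]1=[C:8](C)[CH2:1][S@@:2](=O)[O:4][CH2:3]1` carries its substituents on the two carbons of its ring double bond: C7 bears a trimethylsilyloxy group, attached through oxygen, and C8 bears a methyl group. The silicon of that group stands two bonds from C7 and carries three methyl groups. Next to these two carbons lie C1 and C3, both methylene groups with no substituent of their own. C1 is attached to the sulfur S2, and C3 to the ring oxygen O4. S2 and O4 are bonded to each other, and S2 also carries a doubly bonded oxygen outside the ring, with its configuration at sulfur specified in the drawing. Counting round from C7 through C8, C1, S2, O4 and C3 gives a six-membered ring. No atom in the drawing carries a formal charge.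

The reaction as drawn is `C[Si](C)(C)O[C:7]1=[C:8](C)[CH2:1][S@@:2](=O)[O:4][CH2:3]1>>C[Si](C)(C)O[C:7]([C:8](C)=[CH2:1])=[CH2:3].O=[S:2]=[O:4]`.

The step drawn here, read from left to right, is a retro-hetero-Diels-Alder loss of sulfur dioxide from a sultine to a diene.

Two products stand on the right, the diene `[CH2:1]=[C:8](C)[C:7](=[CH2:3])O[Si](C)(C)C` and sulfur dioxide `O=[S:2]=[O:4]`. Six bonds change in this one step: two break, and four change their order. The two that break are C1-S2 and C3-O4, and no new bond forms between atoms that were unbonded in the reactant. Each of the two connects a methylene carbon to a ring heteroatom. In the carbon chain, C1-C8 rises to a double bond and C7-C3 rises to a double bond, while C8-C7 drops to a single bond. At the other end of the ring, O4-S2 rises to a double bond, and S2 keeps the oxygen it held outside the ring. The two oxygens on S2 are then alike, and the specified configuration at sulfur has no counterpart in the products. The substituents stay where they were. In the diene the trimethylsilyloxy group stands on C7 and the methyl group on C8, the two inner carbons, and C1 and C3 are its two methylene ends. At the saddle point the reacting atoms C1, S2, O4, C3, C7 and C8 form a ring of six atoms, and the shape is endo.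

At B3LYP-D3(BJ)/def2-SVP in the gas phase: electronic energies, counted from the minimum at the reactant end of the path; a bond's progress is the share made of its change in Wiberg bond order between the path's two ends. This step's barrier is 16.8 kcal/mol and its reaction energy +5.9 kcal/mol. The saddle point has C1-S2 at 2.19 Å (bond order 0.47) and C3-O4 at 2.00 Å (bond order 0.39). There the two breaking bonds have come 53% of their way on the mean; in its class, 134 steps computed alike, the median is 55% and eight of ten lie between 52% and 57%: this step lies at the lower edge of that span, within a point of its end. Of these steps the half with a reaction energy of +6.8 kcal/mol or under has its saddle points at a median of 54%, the other half at 56%: in this class the bonds have come less far at the saddle points of the less uphill steps; this step is of the less uphill half. Three classes, computed alike and ordered by their median reaction energies, each with that median and, behind it, the median of how far the bonds have come at its saddle points: a 1,3-dipolar cycloaddition of an azide to an alkyne, 156 steps: -66.5 kcal/mol, 22%; a concerted [3,3] rearrangement of an O-allylic thiono compound to the S-allylic thiolo compound, 61 steps: -10.7 kcal/mol, 43%; this step's class, 134 steps: +6.8 kcal/mol, 55%. Eight of ten or more of the steps of this step's class keep within 3 points of its median; allow for as much on a next step of the class; less far the less uphill that next step is.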